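The bonds to make are the ones drawn in `CC(C)[C:6]#[N+:2][CH2-:3].c1coc([C:4]#[N:5])n1>>CC(C)[C:6]1=[N:2][CH2:3][N:5]=[C:4]1c1ncco1`: C6-C4 and C3-N5. Nothing is drawn as breaking outright, and C4-N5 and N2-C6 are each drawn triple on the left and double on the right. That is the isopropyl member, with `[CH2-:3][N+:2]#[C:6]C(C)C` meeting `N#Cc1ncco1`. Now we change one group: the first partner becomes `[CH2-:3][N+:2]#[C:6]c1ccc(C(C)=O)cc1`, and this gives us the 4-acetylphenyl member. The group we change stands on C6, an atom that gains a bond in this step. C3, the methylene end, is joined to C6 through N2.

What happens to the barrier when we make that change? What do we find at C6-C4, right at the atom carrying the group, and what at C3-N5, at the other end of the chain?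

A word on terms before any energy: unless something else is named, an energy here is an electronic energy at ωB97M-V/def2-TZVP on geometries from B3LYP-D3(BJ)/def2-SVP in the gas phase and a barrier is counted from the separated molecules. For our change of group, going from the isopropyl member to the 4-acetylphenyl member raises the barrier in electronic energy above the separated molecules at ωB97M-V/def2-TZVP//B3LYP-D3(BJ)/def2-SVP in the gas phase by 3.0 kcal/mol, from 0.4 kcal/mol to 3.4 kcal/mol.

Let us put the two transition states side by side, beginning with the bond on the atom that carries the group. C6-C4 at the transition state of the 4-acetylphenyl member, 2.23 Å, is shorter than that bond at the transition state of the isopropyl member, 2.27 Å. Now the new bond at the methylene end: C3-N5 at the transition state of the 4-acetylphenyl member, 2.42 Å, is shorter than that bond at the transition state of the isopropyl member, 2.63 Å.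

How far has each bond come? We need one definition for that: the bond orders are of Wiberg's kind, in the IAO basis, at B3LYP-D3(BJ)/def2-SVP. At C6, the share of its change in bond order that C6-C4 has made at the transition state of the isopropyl member, 24%, and that at the transition state of the 4-acetylphenyl member, 26%, are about the same. At C3, the share of its change in bond order that C3-N5 has made at the transition state of the isopropyl member, 15%, is smaller than that at the transition state of the 4-acetylphenyl member, 21%. Looking at the two saddle points along the whole path, the transition state is early in both members.

Where does the step end? The reaction energy in electronic energy between the separate, relaxed molecules of the two sides at ωB97M-V/def2-TZVP//B3LYP-D3(BJ)/def2-SVP in the gas phase for the isopropyl member, -73.6 kcal/mol, is lower than that for the 4-acetylphenyl member, -68.3 kcal/mol. One more pair of values belongs on the board, from the method behind our geometries: the barrier in electronic energy above the separated molecules at B3LYP-D3(BJ)/def2-SVP in the gas phase for the isopropyl member, -2.7 kcal/mol, is lower than that for the 4-acetylphenyl member, 1.1 kcal/mol.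

Does the C3-N5 distance at the transition state go along with the barrier here?

In this pair the lower barrier in electronic energy above the separated molecules at ωB97M-V/def2-TZVP//B3LYP-D3(BJ)/def2-SVP in the gas phase goes with the longer C3-N5 distance at the transition state.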